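What happens to the bonds in `CC[C:1](=[CH2:7])[CH2:4][B-:8](F)(F)[N+:2](C)=[CH2:9]>>CC[C:1]([CH2:7][CH2:9][N:2](C)[B:8](F)F)=[CH2:4]`, and how high is the barrier of this step?

C7-C9 has to form and C4-B8 has to break. The step drawn here, read from left to right, is a transfer of the allyl group from boron to the imine carbon within the adduct of an allylborane with an imine, over a ring of six, giving an aminoborane. In the reactant, B8 carries two fluorines and the formal negative charge, and it is bonded to C4 and to N2. N2 carries the formal positive charge and a methyl group, and it is double-bonded to the methylene end C9. C4 is a methylene carbon joined to C1, and C1 bears an ethyl group and a double bond to the methylene end C7. At the saddle point the ring of six is made up of C1, C7, C9, N2, B8 and C4, and it is a chair. Along the step, C7-C1 drops to a single bond, C1-C4 rises to a double bond, and N2-C9 drops to a single bond. In the product `[CH2:4]=[C:1](CC)[CH2:7][CH2:9][N:2](C)[B:8](F)F`, C4 is the methylene end of the new double bond, N2 and B8 carry no formal charge, and B8 is three-coordinate.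

Gas phase, electronic energies, barriers from the reactant at its lowest located minimum; the geometries come from B3LYP-D3(BJ)/def2-SVP. At M06-2X/def2-TZVP this step's barrier is 5.9 kcal/mol, at ωB97M-V/def2-TZVP 6.5 kcal/mol: a move by +0.6 kcal/mol. In its class the 192 steps computed alike have a median move of +0.9 kcal/mol; the middle eight tenths reach from +0.5 kcal/mol to +1.2 kcal/mol: this step lies inside that span. Take what M06-2X/def2-TZVP gives for the barrier of a next step computed alike, add the class's median, and the result estimates the ωB97M-V/def2-TZVP barrier within an allowance of 0.4 kcal/mol: in the class itself that held for eight of ten or more of the steps. For this step the sum of 5.9 kcal/mol and the median is 6.8 kcal/mol; the barrier at ωB97M-V/def2-TZVP is 6.5 kcal/mol, 0.3 kcal/mol away, within the allowance; without the median the distance is 0.6 kcal/mol. This step is one of the 192 steps counted.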